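How much of the ring closure in `C/[CH:6]=[CH:8]/[N-:3][N+:5]#[C:2]CC#N>>C[C@H:6]1[CH:8]=[N:3][N:5]=[C:2]1CC#N` has taken place by the time the system reaches its saddle point?

The step drawn here, read from left to right, is a 1,5-electrocyclisation of an N-vinyl nitrile imine.

The drawing is the place to begin. On the left stands an open chain with formal charges: N3 is negative and N5 is positive. N5 is joined to C2 by a triple bond, and C6 and C8 share a double bond. C6 bears the methyl group, while C2 bears the methylene that carries the cyano group. On the right the charges are gone and the chain has closed. The product holds a five-membered ring with two adjacent nitrogens.

Only one new bond appears in the drawing: C2-C6 forms, joining the two ends of the stretch C6, C8, N3, N5, C2. The rest is a reshuffling of the bonds already present. C8-C6 drops to a single bond, and N3-C8 rises to a double bond. C2-N5 is drawn triple on the left and double on the right.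

Three questions are open. How long is the new bond at the saddle point, and how much bonding does it already have there? What has become of the bonds along the chain? Do the two ends carry different charges, and does either change on the approach?

The optimised saddle point has C2-C6 measuring 2.42 Å at the transition state, against C2-C6 measuring 1.51 Å at the product end of the path. Here, by bond order is meant the Wiberg bond order in the IAO basis, by charge the IAO charge, at B3LYP-D3(BJ)/def2-SVP. The new contact appears as C2-C6 with a bond order of 0.32 at the transition state. In terms of progress, C2-C6 has covered 25% of the way to its product bond order.

Along the chain, the same structure shows C8-C6 with a bond order of 1.53 and N3-C8 with a bond order of 1.35. The two bonds at N5 appear as C2-N5 with a bond order of 1.98 and N3-N5 with a bond order of 1.37.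

Now the two ends of the chain. At C2 the calculation has C2 with a charge of -0.06 e at the reactant end of the path, then C2 with a charge of 0.01 e at the transition state. At C6 it has C6 with a charge of -0.15 e at the reactant end of the path, then C6 with a charge of -0.16 e at the transition state.

This brings the opening question to its answer: the saddle point is early, and the path runs in one stage.

What remains is the energy profile: how high is the saddle point, and where does the step finish? For these energies, the setting, unless another is named: free energy (harmonic, 1 atm), ωB97M-V/def2-TZVP//B3LYP-D3(BJ)/def2-SVP, the gas phase, with a barrier measured from the reactant at its lowest located minimum. The climb comes out as a barrier of 14.0 kcal/mol at ωB97M-V/def2-TZVP//B3LYP-D3(BJ)/def2-SVP in the gas phase, in free energy (harmonic, 1 atm), above the reactant at its lowest located minimum. The step closes with a reaction energy of -48.1 kcal/mol at ωB97M-V/def2-TZVP//B3LYP-D3(BJ)/def2-SVP in the gas phase, in free energy (harmonic, 1 atm), between the reactant and the product, each at its lowest located minimum.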